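Groups at the reacting atoms, straight off the drawing `O=[C:4]1[CH2:1][CH:9]=[C:2](c2ccncc2)[CH2:3][O:5]1>>O=[C:4]=[O:5].c1cc([C:2]([CH:9]=[CH2:1])=[CH2:3])ccn1`: C4 is a carbonyl carbon, bonded to the ring oxygen O5 and to the methylene carbon C1, and C2 bears a pyridine ring. The step drawn here, read from left to right, is a retro-hetero-Diels-Alder loss of carbon dioxide from a 3,6-dihydro-2-pyranone to a diene.

The reactant has one ring of six members besides the pyridine. Going round it from the carbonyl, the atoms are C4, C1, C9, C2, C3 and O5, and O5 closes back onto C4. C1 is a methylene carbon. C9 bears one hydrogen and is double-bonded to C2, which bears no hydrogen. C3 is a second methylene carbon, bonded to C2 and to O5. The pyridine ring is attached to C2 through the carbon opposite its nitrogen, and that nitrogen bears nothing and takes no part in the bond changes. The carbonyl oxygen outside the ring carries no label, and it stays on C4 throughout.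

Two bonds break: C1-C4 and C3-O5. The ring is cut at these two places, and one molecule gives two. C4 leaves with its carbonyl oxygen and with O5, and O5-C4 rises to a double bond, which makes carbon dioxide. In the four-carbon piece, C1-C9 rises to a double bond, C2-C3 rises to a double bond, and C9-C2 drops to a single bond. The new diene has methylene ends at C1 and C3 and carries the pyridine ring on the inner carbon C2. No hydrogen moves from one atom to another.

Counted from the reactant at its lowest located minimum: electronic energies, gas phase, geometries from B3LYP-D3(BJ)/def2-SVP throughout. This step's barrier reads 42.0 kcal/mol at B3LYP/def2-SVP and 41.2 kcal/mol at B3LYP-D3(BJ)/def2-SVP, a move by -0.8 kcal/mol. That move has a median of -1.0 kcal/mol in its class (476 steps computed alike) and runs from -1.7 kcal/mol to -0.1 kcal/mol in eight of ten: this step lies inside that span. A next step of this class computed alike: its barrier at B3LYP/def2-SVP plus the class's median, give or take 0.9 kcal/mol, is what to expect at B3LYP-D3(BJ)/def2-SVP: it held in eight of ten or more of these steps. This step's own sum, 41.0 kcal/mol, misses its barrier at B3LYP-D3(BJ)/def2-SVP by 0.2 kcal/mol: within the allowance.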